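Let us put the two molecules on the board, `CC(=O)[N-:1]/[N+:4](C)=[N:9]/C` and `C[C:2](C)=[CH2:3]`, and read off what sits on each reacting atom. Along the chain of three nitrogens, N1 carries the acetyl group and the formal negative charge. N4, in the middle, carries a methyl group and the formal positive charge, and it is joined to N9 by a double bond as drawn. N9 carries a methyl group of its own. On the alkene, C2 bears two methyl groups, and C3 is a bare methylene end.

Both ends of the chain can reach both carbons, and that gives us a fork. We draw path 1 as `CC(=O)[N-:1]/[N+:4](C)=[N:9]/C.C[C:2](C)=[CH2:3]>>CC(=O)[N:1]1[N:4](C)[N:9](C)[CH2:3][C:2]1(C)C`. Here N9-C3 forms and N1-C2 forms. We draw path 2 as `CC(=O)[N-:1]/[N+:4](C)=[N:9]/C.C[C:2](C)=[CH2:3]>>CC(=O)[N:1]1[N:4](C)[N:9](C)[C:2](C)(C)[CH2:3]1`. Here N9-C2 forms and N1-C3 forms. The products are `CC(=O)[N:1]1[N:4](C)[N:9](C)[CH2:3][C:2]1(C)C` on path 1 and `CC(=O)[N:1]1[CH2:3][C:2](C)(C)[N:9](C)[N:4]1C` on path 2. Each product as drawn holds a five-membered ring. On both paths N9-N4 drops to a single bond, and the carbon-carbon double bond drops to a single bond as well. The two products differ in which carbon stands next to the acetylated nitrogen: on path 1 it is C2 with its two methyl groups, and on path 2 it is the methylene C3.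

What should the structures lead us to expect? The forecaster reasoned that the alkene would act through its filled orbital on the empty orbital of the chain. It reasoned that N9 would be the electrophilic end and N1 the nucleophilic end. It expected that N9 would pair with C3 and that N1 would pair with C2. The forecaster thought that C2 would carry positive charge best. The forecaster expected that path 1 would have the lower barrier, and that the gap between the two would be clear.

Unless something else is named, an energy here is an electronic energy at ωB97M-V/def2-TZVP on geometries from B3LYP-D3(BJ)/def2-SVP in the gas phase, and a barrier is counted from the separated molecules. On the order of the two barriers, the blind forecast that path 1 would have the lower barrier does not hold: the barrier in electronic energy above the separated molecules at ωB97M-V/def2-TZVP//B3LYP-D3(BJ)/def2-SVP in the gas phase on path 1, 15.9 kcal/mol, is higher than that on path 2, 14.6 kcal/mol. The blind forecast of 3.0 kcal/mol for the gap by which path 1 would lie below the other, both barriers taken in electronic energy above the separated molecules at ωB97M-V/def2-TZVP//B3LYP-D3(BJ)/def2-SVP in the gas phase, came out 4.3 kcal/mol too large.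

Now we walk each path to its saddle point and look at the new bonds. By bond order is meant the Wiberg bond order in the IAO basis, by charge the IAO charge, at B3LYP-D3(BJ)/def2-SVP. Writing up the first saddle point, we note that N9-C3 at the transition state of path 1, 2.01 Å, is shorter than N1-C2, 2.24 Å. For path 2 we write N9-C2 at 2.15 Å and N1-C3 at 2.13 Å at the transition state of path 2, and at the transition state of path 2, N9-C2 and N1-C3 are about equally far along. The transition state is early in both paths.

With both saddle points on the board, we can state the gap: the barrier in electronic energy above the separated molecules at ωB97M-V/def2-TZVP//B3LYP-D3(BJ)/def2-SVP in the gas phase of path 1 lies 1.3 kcal/mol above that of path 2. Path 2 is favoured over path 1, of the paths computed. This verdict belongs to ωB97M-V/def2-TZVP, and some of the other levels tried name the other path. The barrier in electronic energy above the separated molecules at B3LYP-D3(BJ)/def2-SVP in the gas phase on path 2, 8.1 kcal/mol, and that on path 1, 8.3 kcal/mol, are about the same. Turning to the two products, the reaction energy in electronic energy between the separate, relaxed molecules of the two sides at ωB97M-V/def2-TZVP//B3LYP-D3(BJ)/def2-SVP in the gas phase on path 1, -48.3 kcal/mol, is lower than that on path 2, -42.1 kcal/mol.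

We go back to the saddle points and ask about the charges on the two ends of the chain. At the acetylated end, the charge on N1 at the transition state of path 2, -0.27 e, and that at the transition state of path 1, -0.28 e, are about the same. At the methylated end, the charge on N9 at the transition state of path 1, -0.16 e, is more positive than that at the transition state of path 2, -0.20 e. Does the charge on N9 at the transition state go along with the barrier?

In this pair the lower barrier in electronic energy above the separated molecules at ωB97M-V/def2-TZVP//B3LYP-D3(BJ)/def2-SVP in the gas phase goes with the more negative charge on N9 at the transition state.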